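`CC(C)C[C:4]([C:2](C)=[O:5])=[C:10]=[O:6].C[CH:1]=[O:9]>>CC(C)C[C:4]1=[C:2](C)[O:5][C@@H:1](C)[O:9][C:10]1=[O:6]`

`C[C:2](=[O:5])[C:4](C1OCCO1)=[C:10]=[O:6].C[CH:1]=[O:9]>>C[C:2]1=[C:4](C2OCCO2)[C:10](=[O:6])[O:9][C@@H:1](C)[O:5]1`

One class holds both reactions shown: taken from left to right as drawn, either one is a [4+2] cycloaddition of an alpha-oxoketene with a carbonyl compound to a 1,3-dioxin-4-one.

The single change between the two structures lies on C4: the isobutyl member carries an isobutyl group there, bound through its methylene end, and the 1,3-dioxolan-2-yl member carries a 1,3-dioxolan-2-yl group, bound through the ring carbon that stands between the two ring oxygens. On the left-hand side of each reaction stand two molecules. One is the alpha-oxoketene, in which C4 is doubly bonded to C10, the ketene carbon bearing O6, and singly bonded to C2, the ketone carbon bearing O5 and a methyl group. The other is acetaldehyde, with C1 doubly bonded to O9. On the right-hand side stands one molecule, with a six-membered ring of four carbons and two oxygens. Two bonds are new in it, O5-C1 and C10-O9. O5-C2, C4-C10 and C1-O9 each drop to a single bond, and C2-C4 rises to a double bond. The changed group sits on C4 on both sides: on the left-hand side on an atom of the ketene unit, on the right-hand side on a ring atom. C4 is itself an atom whose bonds change, in C2-C4 and C4-C10; none of the group's own atoms takes part in a bond that changes.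

Only the kind of energy changes; level and medium stay B3LYP-D3(BJ)/def2-SVP and the gas phase; both reaction energies are defined alike: the difference between the separate, relaxed molecules of the two sides, with the left-hand side subtracted; the same structures, optimised at B3LYP-D3(BJ)/def2-SVP, are used for both kinds of energy, and the harmonic frequencies come from that level; reaction energies are ranked with their signs, the more negative being the lower, and not ranked at 1.0 kcal/mol or less apart; in the free energies the temperature is 298.15 K and each molecule is an ideal gas at 1 atm; both reactions join two molecules into one; the entropy lost with the free motion of two molecules enters only the free energy, with a plus sign. For the reaction energy in electronic energy the calculation returns -34.2 kcal/mol for the isobutyl member and -34.6 kcal/mol for the 1,3-dioxolan-2-yl member; the two differ by 0.4 kcal/mol: too close to call. In free energy the isobutyl member shows a reaction energy of -13.6 kcal/mol, the 1,3-dioxolan-2-yl member one of -15.7 kcal/mol; the two differ by 2.1 kcal/mol, with the 1,3-dioxolan-2-yl member the lower. The difference, the 1,3-dioxolan-2-yl member's reaction energy less the isobutyl member's, is itself a reaction energy: that of a formal exchange, the 1,3-dioxolan-2-yl member's reaction run forwards and the isobutyl member's run backwards. Between electronic energy and free energy the shifts in reaction energy are +20.6 kcal/mol for the isobutyl member, +18.9 kcal/mol for the 1,3-dioxolan-2-yl member: the difference goes from -0.4 kcal/mol to -2.1 kcal/mol, a change of 1.7 kcal/mol. For 824 counted pairs from 468 reactions of the class, a pair's difference changes by a median of 0.4 kcal/mol, against 19.7 kcal/mol for a reaction energy alone, both as sizes; in eight pairs out of ten the change is 0.8 kcal/mol or less; of 551 pairs with a lower member in electronic energy, that member is still the lower in free energy in 498, the other one in 3, and the call is too close in 50; the pairs counted for the class include this pair. Given a further pair from this class, no correction is applied: the difference in electronic energy is taken over in free energy, and eight times out of ten that misses by 0.8 kcal/mol or less; in 498 of the 551 ranked pairs the lower member stays the same; single reaction energies are shifted at least twice as much, 19.7 kcal/mol against 0.4 kcal/mol in the median; the 0.8 kcal/mol reflects how the differences scatter, not how accurate the harmonic treatment is. Carried over unchanged, this pair's difference would be off by 1.7 kcal/mol, outside the 0.8 kcal/mol allowed; and a ranking is possible in free energy (the 1,3-dioxolan-2-yl member lower) but not in electronic energy.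

How often such an estimate holds was counted on some computed cases of the class; for further cases it may hold less often.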